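The fluoro member: `C[C@H:2](F)/[CH:9]=[CH:6]\[CH:4]=[CH2:3]>>C/[C:2](F)=[CH:9]\[CH:6]=[CH:4]/[CH3:3]`

The phenyl member: `C[C@@H:2](c1ccccc1)/[CH:9]=[CH:6]\[CH:4]=[CH2:3]>>C/[C:2](c1ccccc1)=[CH:9]\[CH:6]=[CH:4]/[CH3:3]`

Each of the two reactions drawn here, read from left to right, is a [1,5]-sigmatropic hydrogen shift.

Same in both the fluoro member and the phenyl member: an open six-carbon chain, running from a methylene end at C3 through C4, C6 and C9 to C2, with a methyl group closing the chain on C2. Each reactant is a conjugated diene with its double bonds at C4-C3 and C9-C6, the latter drawn cis. C2 is a stereocentre attached to C9, and it carries H2. The bond H2-C3 forms and the bond H2-C2 breaks, which takes H2 from C2 to the methylene end. Along the chain, C9-C6 drops to a single bond, C4-C3 drops to a single bond, C2-C9 rises to a double bond and C6-C4 rises to a double bond. One group differs, the one on C2: a fluorine atom in the fluoro member, a phenyl ring in the phenyl member. It sits directly on the atom whose bond to H2 breaks. The products are open-chain conjugated dienes again. In them C2 is a doubly bonded carbon holding the methyl group and the varied group, the stereocentre is gone, and C3 is a methyl group at the other end of the chain.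

A gap is called only where it is larger than 1.0 kcal/mol; both media use one set of geometries, optimised in the gas phase; either member's barrier starts from the reactant at its lowest located minimum; the kind of energy and the level stay the same throughout: electronic energy, at B3LYP-D3(BJ)/def2-SVP.

In the gas phase, the fluoro member has a barrier of 34.0 kcal/mol and the phenyl member one of 32.6 kcal/mol: the two lie 1.4 kcal/mol apart, and the phenyl member has the lower barrier.

The fluoro member's barrier stands at 34.2 kcal/mol and the phenyl member's at 32.9 kcal/mol in a conductor-like polarizable continuum model of toluene; the phenyl member's is the lower by 1.3 kcal/mol.

Between the gas phase and the conductor-like model of toluene the two barriers move by +0.2 kcal/mol (the fluoro member) and +0.3 kcal/mol (the phenyl member); the gap between the two, counted as the phenyl member's barrier less the fluoro member's, changes from -1.4 kcal/mol to -1.3 kcal/mol, by 0.1 kcal/mol.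

Taking the counted pairs of the class together, 155 pairs of 114 reactions, the median size of a barrier's move is 0.2 kcal/mol, that of a gap's move 0.1 kcal/mol; 0.3 kcal/mol or less is the move of eight gaps in ten; of the 61 pairs whose gap is called in the gas phase, the order in the conductor-like model of toluene is the same in 59, the reverse in none and too close to call in 2; this pair is among those counted.

With a further pair of the class in view, the gap in the gas phase stands for the gap in the conductor-like model of toluene, give or take 0.3 kcal/mol in eight cases of ten; the barriers themselves move at least twice as far: 0.2 kcal/mol in the median against 0.1 kcal/mol; how true the continuum model is lies outside these numbers.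

Here the gap moves by 0.1 kcal/mol, which is within the allowance of 0.3 kcal/mol; the order of the two holds, with the phenyl member the lower in the gas phase as in the conductor-like model of toluene.

How often such an estimate holds was counted on some computed cases of the class; for further cases it may hold less often.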